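`CC(C)(C)C1([S@@H+:2][SiH2-:7])CC1>>CC(C)(C)C1([S:2][SiH3:7])CC1`

`C1CC1C1([S@@H+:2][SiH2-:7])CC1>>C1CC1C1([S:2][SiH3:7])CC1`

The two reactions shown share their class: either one, taken from left to right as drawn, is a shift of a hydrogen from sulfur to silicon in the Lewis adduct of a silylene with a single thiol molecule, the second half of the insertion into the S-H bond, computed in the gas phase.

The tert-butyl member and the cyclopropyl member share one reacting unit: a cyclopropane ring with sulfur S2 on one ring carbon, and silicon Si7 on S2. On the left-hand side of each reaction, S2 bears a formal plus charge and is bonded to H2, while Si7 bears a formal minus charge and has two hydrogens. On the right-hand side, both formal charges are gone: S2 is neutral, and Si7 has three hydrogens, the former H2 among them. The new bond is Si7-H2, and S2-H2 is lost. The one group that differs is the substituent on the ring carbon that carries S2: a tert-butyl group in the tert-butyl member, a second cyclopropane ring, joined through a single bond, in the cyclopropyl member. On both sides of each reaction, this group is one atom removed from S2.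

What is compared throughout is the electronic reaction energy at B3LYP-D3(BJ)/def2-SVP; right-hand side less left-hand side, taken between the reactant and the product, each at its lowest located minimum: that is either member's reaction energy; two reaction energies within 1.0 kcal/mol of each other are too close to call; otherwise the more negative one is named as the lower; the same structures, those optimised in the gas phase, are used in both media.

Taken in the gas phase, the reaction energy is -42.0 kcal/mol in the tert-butyl member's case and -43.8 kcal/mol in the cyclopropyl member's; the two differ by 1.8 kcal/mol, with the cyclopropyl member the lower.

For the reaction energy in a conductor-like polarizable continuum model of acetonitrile the calculation returns -38.2 kcal/mol for the tert-butyl member and -39.0 kcal/mol for the cyclopropyl member: a difference of 0.8 kcal/mol, too close to call.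

Subtracting the tert-butyl member's reaction energy from the cyclopropyl member's gives the energy of a formal exchange: the cyclopropyl member's reaction forwards, the tert-butyl member's backwards.

Putting the conductor-like model of acetonitrile in place of the gas phase shifts the tert-butyl member's reaction energy by +3.8 kcal/mol and the cyclopropyl member's by +4.8 kcal/mol; that takes the difference from -1.8 kcal/mol to -0.8 kcal/mol: a change of 1.0 kcal/mol.

In this class, where 123 pairs of 117 reactions are counted, this change of medium shifts a reaction energy by 4.3 kcal/mol and the difference within a pair by 0.5 kcal/mol, median sizes; in eight pairs out of ten the difference changes by at most 0.9 kcal/mol; of 60 pairs with a lower member in the gas phase, that member is still the lower in the conductor-like model of acetonitrile in 38, the other one in none, and the call is too close in 22; the pairs counted for the class include this pair.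

If a further pair from the class is to be judged, carry the difference in the gas phase over unchanged; eight times out of ten the difference in the conductor-like model of acetonitrile lies within 0.9 kcal/mol of that; the ranking is kept in 38 of 60 ranked pairs; one reaction energy alone shifts by 4.3 kcal/mol in the median, at least double the 0.5 kcal/mol of a difference; what is measured is the change of medium, not the error of the continuum model.

Carried over unchanged, this pair's difference would be off by 1.0 kcal/mol, outside the 0.9 kcal/mol allowed; the cyclopropyl member lies lower in the gas phase, while in the conductor-like model of acetonitrile no lower member can be named.

How often such an estimate holds was counted on some computed cases of the class; for further cases it may hold less often.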